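The question is what "the barrier" of the step `CC1(CC#N)C[C:1](=[O+:5][O-:7])C1>>CC1(CC#N)C[C:1]2(C1)[O:5][O:7]2` comes to, given that one saddle point can be quoted as several different numbers.

C1-O7 is the bond that has to be made, and it closes a ring on C1, O5 and O7. C1-O5 drops to a single bond, and the formal charges on O5 and O7 disappear. The reactant carries a four-membered carbon ring, with a methyl group and a cyanomethyl group on one ring carbon. The product keeps that four-membered ring and gains a three-membered ring of one carbon and two oxygen atoms, and the two rings share one carbon. The step drawn here, read from left to right, is a closure of a carbonyl oxide to a dioxirane.

How high does the path climb between these two structures? What becomes of that number when the kind of energy is changed, when the method is changed on the same geometries, and when a continuum solvent is brought in?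

Before any number is quoted, the convention has to be fixed: unless something else is named, an energy here is an electronic energy at ωB97M-V/def2-TZVP on geometries from B3LYP-D3(BJ)/def2-SVP in the gas phase and a barrier is counted from the reactant at its lowest located minimum. The calculation gives this step a barrier that comes to 17.0 kcal/mol above the reactant at its lowest located minimum, in electronic energy at ωB97M-V/def2-TZVP//B3LYP-D3(BJ)/def2-SVP in the gas phase.

The answer now moves through the kinds of energy in turn. The vibrational correction at zero kelvin brings a barrier that comes to 16.1 kcal/mol above the reactant at its lowest located minimum, in electronic energy with zero-point energy at ωB97M-V/def2-TZVP//B3LYP-D3(BJ)/def2-SVP in the gas phase. Thermal terms then bring a barrier that comes to 15.8 kcal/mol above the reactant at its lowest located minimum, in enthalpy at ωB97M-V/def2-TZVP//B3LYP-D3(BJ)/def2-SVP in the gas phase.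

The free energy of activation is the difference in Gibbs free energy between the transition state and the reactant, and it is the quantity that enters the rate constant of transition state theory.

For this step the computed value is a barrier that comes to 16.8 kcal/mol above the reactant at its lowest located minimum, in free energy (harmonic, 1 atm) at ωB97M-V/def2-TZVP//B3LYP-D3(BJ)/def2-SVP in the gas phase. A different treatment of the soft vibrations brings a barrier that comes to 16.5 kcal/mol above the reactant at its lowest located minimum, in free energy (low modes after Grimme, 1 atm) at ωB97M-V/def2-TZVP//B3LYP-D3(BJ)/def2-SVP in the gas phase. The choice of standard state is the remaining option, and the two values, which it leaves unchanged for this unimolecular step, are a barrier that comes to 16.8 kcal/mol above the reactant at its lowest located minimum, in free energy (harmonic, 1 M) at ωB97M-V/def2-TZVP//B3LYP-D3(BJ)/def2-SVP in the gas phase and a barrier that comes to 16.5 kcal/mol above the reactant at its lowest located minimum, in free energy (low modes after Grimme, 1 M) at ωB97M-V/def2-TZVP//B3LYP-D3(BJ)/def2-SVP in the gas phase.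

Next the structures stay fixed and the method changes. Side by side, on the geometries optimised at B3LYP-D3(BJ)/def2-SVP, the saddle point's and those of the minima on both sides, the barrier in electronic energy above the reactant at its lowest located minimum in the gas phase comes to 19.8 kcal/mol at B3LYP-D3(BJ)/def2-SVP, 19.7 kcal/mol at M06-2X/6-311+G(d,p), 19.7 kcal/mol at PBE0-D3(BJ)/def2-TZVP, 20.3 kcal/mol at ωB97X-D/def2-SVP and 17.0 kcal/mol at ωB97M-V/def2-TZVP.

The continuum media come in at the end of the list. For the first of them, the barrier, counted from the reactant at its lowest located minimum, moves by 0.2 kcal/mol on the way from the gas phase into the SMD (solvation model based on density) continuum model of acetonitrile, at B3LYP-D3(BJ)/def2-SVP, in electronic energy: the two values count as about the same. For the second, the barrier, counted from the reactant at its lowest located minimum, moves by 0.1 kcal/mol on the way from the gas phase into the SMD (solvation model based on density) continuum model of toluene, at B3LYP-D3(BJ)/def2-SVP, in electronic energy: the two values count as about the same.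

Where does the step lead? The path shows a reaction energy that comes to -22.0 kcal/mol between the minima at the two ends of the path, in electronic energy at B3LYP-D3(BJ)/def2-SVP in the gas phase. The step has a reaction energy that comes to -26.1 kcal/mol between the minima at the two ends of the path, in electronic energy at ωB97M-V/def2-TZVP//B3LYP-D3(BJ)/def2-SVP in the gas phase.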